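Two bonds to make in `O=C(c1cccc([C:6]#[N+:4][S-:5])c1)C(F)(F)F.C[CH:9]=[CH2:7]>>C[C@H:9]1[S:5][N:4]=[C:6](c2cccc(C(=O)C(F)(F)F)c2)[CH2:7]1`: C6-C7 and S5-C9. Nothing on the left is cut outright. C7-C9 drops to a single bond, and C6-N4 is drawn triple on the left and double on the right.

Reading the left side atom by atom: S5 is the terminal sulfur and carries the formal negative charge. N4 stands between S5 and C6 and carries the formal positive charge. C6 is bonded to a benzene ring, with a trifluoromethyl ketone group meta to it. On the alkene, C7 is the methylene end and C9 is the end bearing the methyl group. C6 takes the methylene end and S5 takes the other end, so a ring closes. The drawn product has five ring atoms: S5, N4, C6, C7 and C9. The sulfur-nitrogen bond and the ketone group are drawn alike on both sides.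

As drawn, from left to right, this step is a 1,3-dipolar cycloaddition of a nitrile sulfide to an alkene.

The saddle point and the minima on both sides were optimised at B3LYP-D3(BJ)/def2-SVP, and each other level in these notes is a single point on those structures. What follows is electronic energy at B3LYP-D3(BJ)/def2-SVP in the gas phase wherever nothing else is named, with each barrier counted from the separated molecules. What does each other level do to the barrier while the structures stay put? And what reaction energy does each level give?

Barrier shifts come first. For the first single point, set against B3LYP-D3(BJ)/def2-SVP, B3LYP/6-31G(d)//B3LYP-D3(BJ)/def2-SVP raises the barrier, counted from the separated molecules, by 8.1 kcal/mol, both in electronic energy in the gas phase. Keep that functional and change the basis set: set against B3LYP-D3(BJ)/def2-SVP, B3LYP/def2-SVP//B3LYP-D3(BJ)/def2-SVP raises the barrier, counted from the separated molecules, by 8.1 kcal/mol, both in electronic energy in the gas phase. Now a different functional with the basis set of the geometry's own level: set against B3LYP-D3(BJ)/def2-SVP, PBE0-D3(BJ)/def2-SVP//B3LYP-D3(BJ)/def2-SVP moves the barrier, counted from the separated molecules, by 0.4 kcal/mol, which counts as about the same, both in electronic energy in the gas phase. Last, functional and basis set both differ: set against B3LYP-D3(BJ)/def2-SVP, ωB97X-D/def2-TZVP//B3LYP-D3(BJ)/def2-SVP raises the barrier, counted from the separated molecules, by 6.2 kcal/mol, both in electronic energy in the gas phase.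

Now the barriers themselves, level by level. With the saddle point and the minima on both sides kept as optimised at B3LYP-D3(BJ)/def2-SVP, the barrier in electronic energy above the separated molecules in the gas phase comes to 3.6 kcal/mol at B3LYP-D3(BJ)/def2-SVP, 11.7 kcal/mol at B3LYP/6-31G(d), 11.7 kcal/mol at B3LYP/def2-SVP, 3.2 kcal/mol at PBE0-D3(BJ)/def2-SVP and 9.8 kcal/mol at ωB97X-D/def2-TZVP.

Now the reaction energies, from the same structures. The geometry's own level gives a -47.6 kcal/mol reaction energy in electronic energy between the separate, relaxed molecules of the two sides at B3LYP-D3(BJ)/def2-SVP in the gas phase. Taking the levels in the order used for the barriers, the first single point has a -40.1 kcal/mol reaction energy in electronic energy between the separate, relaxed molecules of the two sides at B3LYP/6-31G(d)//B3LYP-D3(BJ)/def2-SVP in the gas phase. Its basis-set partner has a -39.2 kcal/mol reaction energy in electronic energy between the separate, relaxed molecules of the two sides at B3LYP/def2-SVP//B3LYP-D3(BJ)/def2-SVP in the gas phase. Next comes a -56.9 kcal/mol reaction energy in electronic energy between the separate, relaxed molecules of the two sides at PBE0-D3(BJ)/def2-SVP//B3LYP-D3(BJ)/def2-SVP in the gas phase. The final level gives a -51.9 kcal/mol reaction energy in electronic energy between the separate, relaxed molecules of the two sides at ωB97X-D/def2-TZVP//B3LYP-D3(BJ)/def2-SVP in the gas phase.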